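`COC(=O)[C:5]1=[C:3](c2ccc(C#N)cc2)[CH2:7][C:2](=[O:1])[CH2:6]1`

I begin with the drawing. An ester group sits on C5. A cyanophenyl group sits on C3. C5 and C3 share the ring double bond. C6 stands next to C5, and C7 stands next to C3. Both are methylene carbons. Each of them is bonded to C2, the carbonyl carbon, which carries O1. The ring has five atoms.

Here is the step as drawn: `COC(=O)[C:5]1=[C:3](c2ccc(C#N)cc2)[CH2:7][C:2](=[O:1])[CH2:6]1>>COC(=O)[C:5]([C:3](c1ccc(C#N)cc1)=[CH2:7])=[CH2:6].[C-:2]#[O+:1]`. The step drawn here, read from left to right, is a cheletropic loss of carbon monoxide from a cyclic ketone to a diene.

I read the changes off the two sides. C7-C2 breaks. C6-C2 breaks. C7-C3 rises to a double bond. C5-C6 rises to a double bond. C3-C5 drops to a single bond. C2-O1 rises to a triple bond.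

Next comes what one would expect from the structures alone. The forecaster reasoned that electrons would move in a cycle through a single transition state. It concluded that the process would run in one continuous stage, with no intermediate. The forecaster reasoned that a stable diene and carbon monoxide would pull the barrier down. It argued that two strong sigma bonds would still have to stretch before the new pi bonds could compensate. The forecaster expected C7-C2 to run slightly ahead of C6-C2, on the mistaken premise that the cyanophenyl group should delocalize developing character at C3 better than the ester group could at C5; in the allyl unit left by breaking C7-C2, any charge or radical character would lie on C7 and C5, not on the middle carbon, C3. The forecaster judged that the transition state would be central. It reasoned that the long stretch of the sigma bonds would push it onward, and that the strong exothermicity should pull it back.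

Now I walk the path myself. Barriers are counted from the minimum at the reactant end of the path; unless something else is named they are given in electronic energy, in the gas phase, at B3LYP-D3(BJ)/def2-SVP. The bond orders are of Wiberg's kind, in the IAO basis and the charges are IAO charges.

I watch C7-C2 and C6-C2 now. 25% into the stretch of the path in which the bonds change, the electronic energy at B3LYP-D3(BJ)/def2-SVP in the gas phase stands at 37.4 kcal/mol above the minimum at the reactant end of the path; C7-C2 is 1.87 Å long (bond order 0.72), C6-C2 is 1.75 Å long (0.81).

Where does the transition state lie? The transition state comes at 54% of the stretch of the path in which the bonds change. On its place along the breaking bonds: the blind forecast that the transition state would be central holds: the two breaking bonds have made 60% of their change in bond order at the transition state, on average: by that measure (under 40% early, over 60% late) it is central; where it lies on the way, in per cent of the stretch, is another measure.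

How high is that saddle point? The calculation gives a 55.8 kcal/mol barrier in electronic energy above the minimum at the reactant end of the path at ωB97M-V/def2-TZVP//B3LYP-D3(BJ)/def2-SVP in the gas phase. Beside it stands a 54.9 kcal/mol barrier in electronic energy above the minimum at the reactant end of the path at B3LYP-D3(BJ)/def2-SVP in the gas phase. The blind forecast of 47.0 kcal/mol for the barrier in electronic energy above the minimum at the reactant end of the path at B3LYP-D3(BJ)/def2-SVP in the gas phase lies 7.9 kcal/mol under the calculated value.

I turn to the two breaking bonds as a pair. The blind forecast that C7-C2 would change before C6-C2 along the path has the numbers leaning for it: they put C7-C2 ahead, though not by enough on every measure for a firm call. As for the shape of the path, the forecast that the path would run in one stage holds: along the path the bonds change in one stage.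

I go back to C7-C2 and C6-C2 once more. 77% into the stretch of the path in which the bonds change, the electronic energy at B3LYP-D3(BJ)/def2-SVP in the gas phase stands at 48.8 kcal/mol above the minimum at the reactant end of the path; C7-C2 is 2.44 Å long (bond order 0.14), C6-C2 is 2.36 Å long (0.16).

At 77% of that stretch the path is not yet at its end: the energy there lies 19.4 kcal/mol above the minimum at the product end of the path. I close on a reaction energy of 29.4 kcal/mol in electronic energy between the minima at the two ends of the path at B3LYP-D3(BJ)/def2-SVP in the gas phase. The forecaster's guess of strong exothermicity does not hold at this level: the step runs uphill. On the same geometries the more reliable ωB97M-V/def2-TZVP gives this step a reaction energy of +23.8 kcal/mol.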